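`Brc1ccc(/[CH:7]=[CH:3]\[CH2:5][SiH3:9])cc1`

Si9-C7 has to form and Si9-C5 has to break in `Brc1ccc(/[CH:7]=[CH:3]\[CH2:5][SiH3:9])cc1>>Brc1ccc([C@H:7]([SiH3:9])[CH:3]=[CH2:5])cc1`. As drawn, from left to right, this step is a 1,3-silyl shift of an allylsilane. The silyl group starts on C5 and ends on C7. C7 carries the bromophenyl ring on both sides of the arrow. C3-C7 drops to a single bond and C5-C3 rises to a double bond.

Notes to self on what is open: how high does the saddle point of this shift stand? Once there is a number, what kind of energy is it, and from which minimum is it counted?

Convention for these notes: unless something else is named, an energy here is an electronic energy at ωB97M-V/def2-TZVP on geometries from B3LYP-D3(BJ)/def2-SVP in the gas phase, and a barrier is counted from the reactant at its lowest located minimum. The bare electronic energy gives a barrier of 48.4 kcal/mol in electronic energy above the reactant at its lowest located minimum at ωB97M-V/def2-TZVP//B3LYP-D3(BJ)/def2-SVP in the gas phase.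

Now go through the kinds of energy one at a time, starting with zero-point energy. Here the saddle point has a barrier of 47.2 kcal/mol in electronic energy with zero-point energy above the reactant at its lowest located minimum at ωB97M-V/def2-TZVP//B3LYP-D3(BJ)/def2-SVP in the gas phase. Going from electronic energy to electronic energy with zero-point energy at B3LYP-D3(BJ)/def2-SVP in the gas phase lowers the barrier, counted from the reactant at its lowest located minimum, by 1.2 kcal/mol.

Enthalpy is the next kind, and the saddle point has a barrier of 46.9 kcal/mol in enthalpy above the reactant at its lowest located minimum at ωB97M-V/def2-TZVP//B3LYP-D3(BJ)/def2-SVP in the gas phase. Going from electronic energy to enthalpy at B3LYP-D3(BJ)/def2-SVP in the gas phase lowers the barrier, counted from the reactant at its lowest located minimum, by 1.5 kcal/mol.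

Harmonic free energy comes after that, with a barrier of 48.1 kcal/mol in free energy (harmonic, 1 atm) above the reactant at its lowest located minimum at ωB97M-V/def2-TZVP//B3LYP-D3(BJ)/def2-SVP in the gas phase. Going from electronic energy to free energy (harmonic, 1 atm) at B3LYP-D3(BJ)/def2-SVP in the gas phase moves the barrier, counted from the reactant at its lowest located minimum, by 0.3 kcal/mol, which counts as about the same.

The treatment of low modes after Grimme places each vibration's entropy between that of a harmonic oscillator and that of a free rotor, the softer the vibration the closer to the rotor, while zero-point energy and enthalpy stay harmonic. With that treatment the saddle point has a barrier of 47.9 kcal/mol in free energy (low modes after Grimme, 1 atm) above the reactant at its lowest located minimum at ωB97M-V/def2-TZVP//B3LYP-D3(BJ)/def2-SVP in the gas phase. Going from electronic energy to free energy (low modes after Grimme, 1 atm) at B3LYP-D3(BJ)/def2-SVP in the gas phase moves the barrier, counted from the reactant at its lowest located minimum, by 0.5 kcal/mol, which counts as about the same.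

The standard state is the last thing to switch. The harmonic treatment then gives a barrier of 48.1 kcal/mol in free energy (harmonic, 1 M) above the reactant at its lowest located minimum at ωB97M-V/def2-TZVP//B3LYP-D3(BJ)/def2-SVP in the gas phase. Low modes after Grimme give a barrier of 47.9 kcal/mol in free energy (low modes after Grimme, 1 M) above the reactant at its lowest located minimum at ωB97M-V/def2-TZVP//B3LYP-D3(BJ)/def2-SVP in the gas phase.

From where is the count made? Everything up to here starts from the reactant at its lowest located minimum. The minimum at the reactant end of the path is a starting point of its own, and from it the calculation finds a barrier of 47.7 kcal/mol in electronic energy above the minimum at the reactant end of the path at ωB97M-V/def2-TZVP//B3LYP-D3(BJ)/def2-SVP in the gas phase.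

Where does the step lead? The step has a reaction energy in electronic energy between the minima at the two ends of the path at ωB97M-V/def2-TZVP//B3LYP-D3(BJ)/def2-SVP in the gas phase that comes to 3.0 kcal/mol. It also has a reaction energy in electronic energy between the minima at the two ends of the path at B3LYP-D3(BJ)/def2-SVP in the gas phase that comes to 4.2 kcal/mol.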